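Four carbons react in this step, and the groups on them can be read straight off the drawing: `O=c1o[cH:9][cH:4][cH:2][cH:6]1.O=C/[CH:8]=[CH:7]/c1ccco1>>O=C[C@H:8]1[C@H:9]2OC(=O)[C@H:6]([CH:2]=[CH:4]2)[C@@H:7]1c1ccco1`. The step drawn here, read from left to right, is a Diels-Alder reaction of a 2-pyrone with an alkene.

On the pyrone, `O=c1[cH:6][cH:2][cH:4][cH:9]o1`, the two reacting ends are C9 and C6. C9 carries one hydrogen and is bonded directly to the ring oxygen of the lactone. C6 carries one hydrogen and is bonded directly to the lactone carbonyl carbon. The two ends of the pyrone are therefore different: one sits on oxygen, the other on a carbonyl carbon. Between them lie C4 and C2, which carry one hydrogen each and no other group.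

On the alkene, `O=C/[CH:8]=[CH:7]/c1ccco1`, C8 carries the aldehyde group and C7 carries a furan ring, joined through the ring carbon next to the furan oxygen. Each of these two carbons also has one hydrogen. The labels pair the ends up crosswise to the groups in a definite way, and the drawing tells which way.

Two bonds form. C6-C7 joins the carbon beside the lactone carbonyl to the carbon that holds the furan ring. C9-C8 joins the carbon on the ring oxygen to the carbon that holds the aldehyde group. No bond is drawn as breaking, and no atom leaves; the remaining changes are in the order of bonds already present. C7-C8 drops to a single bond. C6-C2 drops to a single bond, and C4-C9 drops to a single bond. C2-C4 rises to a double bond, and it is the one carbon-carbon double bond of the old pyrone ring in the product.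

That product, `O=C[C@@H:8]1[C@@H:7](c2ccco2)[C@H:6]2[CH:2]=[CH:4][C@@H:9]1OC2=O`, is a bridged bicycle. A new carbocycle of six atoms runs through C6, C2, C4, C9, C8 and C7, and the lactone oxygen and carbonyl carbon span the gap between C9 and C6. C8 still holds the aldehyde group and now stands bonded to C9, while C7 still holds the furan ring and now stands bonded to C6. The furan ring and the aldehyde group are drawn unchanged on both sides of the arrow.

How far a bond has come means the share that it has made of its change in Wiberg bond order between the path's two ends; energies are electronic, at B3LYP-D3(BJ)/def2-SVP, in the gas phase, counted from the complex of the two partners. The step has a barrier of 27.0 kcal/mol and a reaction energy of -4.0 kcal/mol. The saddle point has C6-C7 at 2.28 Å (bond order 0.34) and C9-C8 at 2.04 Å (bond order 0.47). 43%: so far, on the mean, the two forming bonds have come at the saddle point; over 181 steps of the class, computed alike, the median is 40%, and the middle eight tenths run from 37% to 43%: this step lies at the upper edge of that span, within a point of its end. Cut in two at their median reaction energy, -14.4 kcal/mol, these steps stand so: the more downhill half has its saddle points at a median of 40%, the other half at 41%: within a point of each other: in this class the two halves do not part; this step is of the less downhill half. Its class beside two others computed alike, in the order of their median reaction energies; each gives that median and the median of how far the bonds have come at the saddle points: a [4+2] cycloaddition of an alpha-oxoketene with an alkyne to a 4H-pyran-4-one, 292 steps: -58.4 kcal/mol, 24%; this step's class, 181 steps: -14.4 kcal/mol, 40%; a retro-hetero-Diels-Alder loss of carbon dioxide from a 3,6-dihydro-2-pyranone to a diene, 494 steps: -0.4 kcal/mol, 53%. In this step's class the bonds have come within 3 points of the class's median in eight of ten or more of the steps: so much to allow for on a next step of the class. B3LYP-D3(BJ)/def2-SVP puts this step's reaction energy too high: on the same geometries ωB97M-V/def2-TZVP gives -13.4 kcal/mol. At ωB97M-V/def2-TZVP the median reaction energy for this step's class would be about -21 kcal/mol in place of -14.4 kcal/mol.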